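What barrier and what transition state belong to the step `CC(C)(C)c1cccc(/C=N\NC(=O)c2c(occ2)C)[c:1]1[O-:3].[CH3:4][Cl:2]>>Cc1occc1C(N/N=C\c1[c:1]([O:3][CH3:4])c(C(C)(C)C)ccc1)=O.[Cl-:2]`?

The forecaster pictured oxygen O3 attacking C4 from the side opposite to the departing chloride. It reasoned that O3 would be a poor nucleophile for an anion, with its charge spread into the ring and on into the conjugated imine at the ortho position. The forecaster reasoned that the cis hydrazone would place the amide hydrogen near O3 and steady the anion. That contact would have to weaken in part as charge moved toward chloride. The tert-butyl group at the other ortho position should add a real cost to the approach of the methyl carbon. The forecaster concluded that these three effects would put the barrier above that of a simple phenoxide. The forecaster reasoned that a stabilized nucleophile would make the reaction only moderately exothermic, so the transition state should be fairly central. The forecaster expected a substantial but incomplete cleavage of C4-Cl2. It expected O3-C4 to be clearly longer than a finished ether bond.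

Read from the drawing, O3 carries the negative charge and stands on ring carbon C1, C4 is the methyl carbon of the chloromethane, O3-C4 forms and C4-Cl2 breaks. What happens here is an SN2 attack on an alkyl halide by an aryloxide. The source of both geometries and energies is OrbMol v2 (a neural network potential). The scale is gas-phase electronic energy, from the complex of the two partners, unless said otherwise.

How high is the step? The calculation gives it a 19.4 kcal/mol barrier, and the blind forecast of 21.5 kcal/mol for the barrier proved 2.1 kcal/mol too high. One initial conformer underlies the barrier.

Now the geometry around the reacting carbon. GFN2-xTB provided both the charges and the Wiberg bond orders. Across the methyl carbon, the saddle point holds an angle O3-C4-Cl2 of 178° in the transition state. The optimised structure carries O3-C4 with a bond order of 0.38 in the transition structure and C4-Cl2 with a bond order of 0.49. On the ring side of the oxygen stands C1-O3 with a bond order of 1.27.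

The lengths come next, beginning with the bond that breaks. The reactant has C4-Cl2 of length 1.80 Å at the path's reactant end. The saddle point has C4-Cl2 of length 2.26 Å at the transition state, and the guess of 2.13 Å for C4-Cl2 came out 0.13 Å too short.

The bond that forms remains. The product has an O3-C4 separation of 1.44 Å at the product end of the path. The saddle point shows O3-C4 at 2.00 Å at the saddle, and the forecast of 1.97 Å for O3-C4 came out 0.03 Å too short. The potential imitates ωB97M-V with def2-TZVPD.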